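What is the barrier of the step `[c:2]1([O-:7])c(F)cc(-n2ccc(c2)C(c2ccc(cc2)OC(F)(F)F)=O)cc1.C[CH2:3][Br:1]>>n1(-c2cc(F)[c:2]([O:7][CH2:3]C)cc2)cc(cc1)C(c1ccc(OC(F)(F)F)cc1)=O.[Br-:1]`, given that one saddle point can be quoted as several numbers?

The bond O7-C3 forms and the bond C3-Br1 breaks. In the substrate, O7 carries the formal negative charge and sits on the ring carbon C2, next to the ring carbon that bears fluorine. C3 is the methylene carbon of the bromoethane, bonded to Br1. In the product, O7 is bonded to both C2 and C3, and Br1 stands alone as bromide with the negative charge. The step is a halide displacement at carbon by an aryloxide.

How high is the saddle point between these two sides? Does its height change with the kind of energy, and with the zero of the count?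

A height needs a convention, and here it is the setting: gas-phase electronic energy, with barriers measured from the isolated molecules, unless noted. The neural network potential OrbMol v2 produced both energies and geometries. For this pair of molecules, this step has a barrier of 5.0 kcal/mol in electronic energy above the separate molecules. One initial conformer stands behind the barrier.

Bare electronic energy is one kind of energy, and the next kind to consider is free energy, with low modes treated after Grimme. That treatment counts each vibration as something between a plain oscillator and a free rotor, and the softer the vibration, the closer to the rotor. Next comes a barrier of 18.2 kcal/mol in free energy (1 atm, 298 K, Grimme's treatment of low modes) above the separate molecules. The barrier measured from the separate molecules grows by 13.2 kcal/mol once free energy replaces electronic energy.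

The zero of the count offers two options: the two molecules apart, or the pair that they form when held in contact. How far apart do these two zeros lie? From the two partners' complex the electronic barrier is 9.9 kcal/mol higher than from the separated molecules. The saddle point then stands at a barrier of 14.9 kcal/mol in electronic energy above the complex of both partners. Its companion figure is a barrier of 16.5 kcal/mol in free energy above the partners' complex. The potential was trained to match ωB97M-V in def2-TZVPD.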